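Bonds to make and break in `C[C:3](C)=[C:4]=O.CC(C)OC[C:8]#[CH:7]>>CC(C)OC[C:8]1=[CH:7][C:4](=O)[C:3]1(C)C`: C3-C8 and C4-C7 are the new ones, and no bond is lost outright, while C3-C4 drops to a single bond and C7-C8 goes from triple to double. As drawn, from left to right, this step is a [2+2] cycloaddition of a ketene with an alkyne to a cyclobutenone. The ketene `C[C:3](C)=[C:4]=O` offers C3 and C4 as its reacting pair: C3 is the end carbon, carrying two methyl groups, and C4 is the central carbon of the cumulated unit, with the oxygen as its other double-bond partner. The alkyne `[CH:7]#[C:8]COC(C)C` offers C7 and C8: C7 is the terminal carbon with one hydrogen, and C8 is the internal carbon, carrying a methylene group that leads through an ether oxygen to an isopropyl group. As drawn, the two substituted carbons C3 and C8 end up bonded to each other, and the hydrogen-bearing C7 ends up bonded to the carbonyl carbon C4. The product `CC(C)OC[C:8]1=[CH:7][C:4](=O)[C:3]1(C)C` is a four-membered carbon ring with a ketone and one ring double bond. C3 is now a quaternary carbon and C4 a ketone carbon, while C7 and C8 are the two alkene carbons. Throughout this class two molecules become one; for both reaction energies the reactant side's energy is taken off the product side's: a difference between the separate, relaxed molecules of the two sides; geometries, harmonic frequencies and energies are all computed at B3LYP-D3(BJ)/def2-SVP in the gas phase. This step has an electronic reaction energy of -48.3 kcal/mol; with zero-point energy it stands at -44.5 kcal/mol: a correction of +3.8 kcal/mol. Joining two molecules into one turns part of their free motion into vibrations; each vibration holds zero-point energy even at absolute zero, and the product side carries more of that energy. Across all classes, over 22,029 computed steps in which two molecules become one (none larger than 28 non-hydrogen atoms), the corrections centre on a median of +4.5 kcal/mol, with four in five between +3.4 kcal/mol and +5.6 kcal/mol; where no class is known, add 4.5 kcal/mol to the electronic reaction energy and keep a margin of 1.1 kcal/mol. That count is mostly of cycloadditions, though, and a whole class of any kind can lie outside its margin. The 76 steps counted for this class have their median correction at +4.0 kcal/mol, and four in five of the corrections lie between +3.5 kcal/mol and +5.2 kcal/mol; this step lies inside that range. For a further step of the class: add 4.0 kcal/mol to its electronic reaction energy to obtain the one with zero-point energy; margin 1.2 kcal/mol, that range's farthest reach from its median; the margins told here describe the correction's spread, not the reaction energy's accuracy. Worked on this step, the rule by the count of molecules gives -43.8 kcal/mol; computed: -44.5 kcal/mol; 0.7 kcal/mol apart, inside the count's margin of 1.1 kcal/mol. With the class known, -48.3 kcal/mol plus 4.0 kcal/mol comes to -44.3 kcal/mol, which leaves 0.2 kcal/mol to the computed -44.5 kcal/mol, inside the class's margin of 1.2 kcal/mol; of the two the class's rule lands nearer.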